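Start with what sits on the reacting atoms in `O=[C:2]=[CH:8]F.CC(C)OC[CH:6]=[O:4]>>CC(C)OC[C@@H:6]1[C@@H:8](F)[C:2](=O)[O:4]1`: C8 of the ketene carries a fluorine and a hydrogen, C2 carries its terminal oxygen, and C6 of the aldehyde carries a hydrogen and a methylene group, which in turn holds an isopropyl ether oxygen. As drawn, from left to right, this step is a [2+2] cycloaddition of a ketene with a carbonyl compound to a beta-lactone.

The ketene `O=[C:2]=[CH:8]F` is a two-carbon unit. C2 is double-bonded to C8 on one side and to its own oxygen on the other, so C2 has no hydrogen and no further substituent. C8 is the carbon with the halogen on it. The aldehyde `CC(C)OC[CH:6]=[O:4]` brings one reacting double bond, C6-O4, at the end of a chain: the isopropyl group, the ether oxygen, the methylene group, then C6. That ether oxygen stands one carbon away from C6 and takes no part in the bond changes.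

Two bonds form. The new bond C8-C6 joins the carbon bearing fluorine to the aldehyde carbon, and the new bond C2-O4 joins the ketene's central carbon to the aldehyde oxygen. C8-C2 drops to a single bond, and C6-O4 drops to a single bond. The product `CC(C)OC[C@H:6]1[O:4][C:2](=O)[C@@H:8]1F` has a new four-membered ring made of C2, C8, C6 and O4. In it, C2 is a lactone carbonyl carbon, C8 bears the fluorine and a hydrogen, and C6 bears a hydrogen and the side chain with the ether. Both C6 and C8 are drawn as defined stereocentres.

Electronic energies in the gas phase, barriers from the separated molecules; both levels on geometries from B3LYP-D3(BJ)/def2-SVP. At B3LYP/def2-SVP this step's barrier is 11.3 kcal/mol, at B3LYP-D3(BJ)/def2-SVP 6.8 kcal/mol: a move by -4.5 kcal/mol. For that change the class's median is -5.8 kcal/mol over 357 steps computed alike; eight of ten lie between -7.6 kcal/mol and -4.4 kcal/mol; this step lies inside that span. For a next step of this class computed alike: add the class's median to the barrier at B3LYP/def2-SVP and allow for 1.8 kcal/mol: so near the sum came to the barrier at B3LYP-D3(BJ)/def2-SVP in eight of ten or more of these steps. Held against this step: the sum, 5.5 kcal/mol, lies 1.3 kcal/mol from the barrier at B3LYP-D3(BJ)/def2-SVP, 6.8 kcal/mol: inside the allowance.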